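The reactant `C=C/[CH:4]=[N+:2](\C)[CH2-:1]` has a positively charged nitrogen, N2, with a methyl group on it and a carbon on each side. C4 is bonded to N2 by a double bond and carries a vinyl group. C1 is a bare methylene end with a formal negative charge. The other reactant, `COC[C:7]#[CH:5]`, is a terminal alkyne: C5 carries a hydrogen, and C7 carries a methoxymethyl group.

Which atoms can join? Each carbon end of the nitrogen reactant can meet either carbon of the triple bond, and that gives two ways to close a ring. On the path called substituted carbon at unsubstituted carbon, C4-C5 and C1-C7 form: `C=C/[CH:4]=[N+:2](\C)[CH2-:1].COC[C:7]#[CH:5]>>C=C[C@@H:4]1[N:2](C)[CH2:1][C:7](COC)=[CH:5]1`. On the path called substituted carbon at substituted carbon, C4-C7 and C1-C5 form: `C=C/[CH:4]=[N+:2](\C)[CH2-:1].COC[C:7]#[CH:5]>>C=C[C@H:4]1[N:2](C)[CH2:1][CH:5]=[C:7]1COC`. On each path C4-N2 drops to a single bond, C5-C7 drops from a triple to a double bond, and the product has a ring of five atoms. The vinyl-bearing C4 meets C5 on the one path and C7 on the other.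

Which orientation should have the lower barrier? The forecaster reasoned that the alkyne was essentially unactivated and that any electronic bias between its ends would be weak. The forecaster thought that the contest would then come down to the contacts between the groups at the forming bonds. Placing C1 next to C7 should cost little because the methylene would have no substituent to meet the methoxymethyl group. The vinyl-bearing C4 would then approach the unencumbered C5. On the other path the vinyl group on C4 and the methoxymethyl group on C7 would come together at the forming C4-C7 contact. The forecaster expected that this contact would add a mild penalty to that barrier. The forecaster expected that the substituted carbon at unsubstituted carbon path would have the lower barrier.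

Energies are given in electronic energy at ωB97M-V/def2-TZVP//B3LYP-D3(BJ)/def2-SVP in the gas phase, unless something else is named, and a barrier is counted from the separated molecules. The blind forecast that the substituted carbon at unsubstituted carbon path would have the lower barrier does not hold: the barrier in electronic energy above the separated molecules at ωB97M-V/def2-TZVP//B3LYP-D3(BJ)/def2-SVP in the gas phase on the substituted carbon at unsubstituted carbon path, -1.5 kcal/mol, and that on the substituted carbon at substituted carbon path, -1.5 kcal/mol, are about the same.

What do the two saddle points look like? At both, the reacting atoms form a ring of five atoms. The bond orders are of Wiberg's kind, in the IAO basis, at B3LYP-D3(BJ)/def2-SVP. Take the contacts C4-C5 and C1-C7: C4-C5 at the transition state of the substituted carbon at unsubstituted carbon path, 2.45 Å, and C1-C7, 2.43 Å, are about the same. In bond order, C4-C5 has made 19% of its change in bond order at the transition state of the substituted carbon at unsubstituted carbon path, and C1-C7 has made 20% of its change in bond order. C1-C7 and C4-C5 are about equally far along at the transition state of the substituted carbon at unsubstituted carbon path.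

The contacts C4-C7 and C1-C5 belong to the other saddle point. C1-C5 at the transition state of the substituted carbon at substituted carbon path, 2.37 Å, is shorter than C4-C7, 2.62 Å. Counted in bond order, C4-C7 has made 14% of its change in bond order at the transition state of the substituted carbon at substituted carbon path, and C1-C5 has made 21% of its change in bond order.

Where do the saddle points stand on their paths? The transition state is early in both paths.

How do the two ring products compare, `C=C[C@H]1C=C(COC)CN1C` from one path and `C=C[C@@H]1C(COC)=CCN1C` from the other? The reaction energy in electronic energy between the separate, relaxed molecules of the two sides at ωB97M-V/def2-TZVP//B3LYP-D3(BJ)/def2-SVP in the gas phase on the substituted carbon at unsubstituted carbon path, -84.4 kcal/mol, and that on the substituted carbon at substituted carbon path, -84.7 kcal/mol, are about the same.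

How far apart do the two barriers stand, then? The barrier in electronic energy above the separated molecules at ωB97M-V/def2-TZVP//B3LYP-D3(BJ)/def2-SVP in the gas phase of the substituted carbon at substituted carbon path and that of the substituted carbon at unsubstituted carbon path lie 0.0 kcal/mol apart, which counts as about the same. The substituted carbon at unsubstituted carbon path and the substituted carbon at substituted carbon path lie too close to name a winner.

And the barriers at the level of the geometries? The barrier in electronic energy above the separated molecules at B3LYP-D3(BJ)/def2-SVP in the gas phase on the substituted carbon at unsubstituted carbon path, -3.2 kcal/mol, and that on the substituted carbon at substituted carbon path, -3.6 kcal/mol, are about the same.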